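Before anything is claimed, look at what is drawn. One molecule is `C[N+:3](=[CH2:1])[N-:5]C(=O)C(F)(F)F`. Its methylene carbon C1 is double-bonded to N3, which bears a methyl group and a formal positive charge. Next to N3 stands N5, with a formal negative charge and a trifluoroacetyl group. The other molecule is `FC(F)C[C:4]#[CH:7]`, a terminal alkyne. C7 carries a hydrogen, and C4 carries a chain made of a methylene group and a difluoromethyl end.

The ends C1 and N5 must each find a carbon of the alkyne, and what has to be settled is which carbon goes where. One way round is `C[N+:3](=[CH2:1])[N-:5]C(=O)C(F)(F)F.FC(F)C[C:4]#[CH:7]>>C[N:3]1[CH2:1][C:4](CC(F)F)=[CH:7][N:5]1C(=O)C(F)(F)F`. Here C1-C4 forms and N5-C7 forms, and the chain-bearing carbon ends up bonded to C1. This is the substituted carbon at carbon path. The other way round is `C[N+:3](=[CH2:1])[N-:5]C(=O)C(F)(F)F.FC(F)C[C:4]#[CH:7]>>C[N:3]1[CH2:1][CH:7]=[C:4](CC(F)F)[N:5]1C(=O)C(F)(F)F`. Here C1-C7 forms and N5-C4 forms, and the chain-bearing carbon ends up bonded to N5. This is the substituted carbon at nitrogen path. In both, C1-N3 drops to a single bond and C4-C7 drops from a triple to a double bond. Each product is a five-membered ring, and the two differ only in where the chain stands.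

What could be said from the structures alone? The forecaster reasoned that the trifluoroacetyl group would drain electron density from the dipole. It reasoned that the empty orbital of the dipole would be concentrated at C1. The forecaster reasoned that the alkyl chain would push density toward C7, which should then be the more nucleophilic alkyne carbon. It reasoned that matching the large orbital coefficients would pair C1 with C7 and leave C4 to bond with N5. The forecaster judged that the chain on C4 beside the acylated nitrogen would count against that pairing, but it judged that the electronic matching would outweigh it. The forecaster expected that the substituted carbon at nitrogen path would have the lower barrier, and it guessed how wide the gap would be.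

The setting, unless another is named: electronic energy, ωB97M-V/def2-TZVP//B3LYP-D3(BJ)/def2-SVP, the gas phase, with a barrier measured from the separated molecules. On the way round, the blind forecast that the substituted carbon at nitrogen path would have the lower barrier holds: the barrier in electronic energy above the separated molecules at ωB97M-V/def2-TZVP//B3LYP-D3(BJ)/def2-SVP in the gas phase on the substituted carbon at nitrogen path, 7.9 kcal/mol, is lower than that on the substituted carbon at carbon path, 12.2 kcal/mol. As for the width of the gap, the blind forecast of 2.0 kcal/mol for the gap by which the substituted carbon at nitrogen path would lie below the other, both barriers taken in electronic energy above the separated molecules at ωB97M-V/def2-TZVP//B3LYP-D3(BJ)/def2-SVP in the gas phase, came out 2.3 kcal/mol too small.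

What, then, is the plain comparison? The substituted carbon at nitrogen path is favoured over the substituted carbon at carbon path, of the paths computed, and the barrier in electronic energy above the separated molecules at ωB97M-V/def2-TZVP//B3LYP-D3(BJ)/def2-SVP in the gas phase of the substituted carbon at carbon path lies 4.3 kcal/mol above that of the substituted carbon at nitrogen path.

The energies leave a question open: what differs at the two saddle points? Charges are IAO charges and bond orders are Wiberg bond orders in the IAO basis, at B3LYP-D3(BJ)/def2-SVP. The transition state is early in both paths. Take the new bonds one path at a time. C1-C4 has made 31% of its change in bond order at the transition state of the substituted carbon at carbon path, and N5-C7 has made 23% of its change in bond order. Now the other path. C1-C7 has made 40% of its change in bond order at the transition state of the substituted carbon at nitrogen path, and N5-C4 has made 15% of its change in bond order. Which of these two bonds stands further on? At the transition state of the substituted carbon at nitrogen path, C1-C7 is further along than N5-C4.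

Where does the charge sit on the two alkyne carbons? One saddle point carries -0.10 e on C4 at the transition state of the substituted carbon at carbon path and -0.15 e on C7. The other carries -0.23 e on C7 at the transition state of the substituted carbon at nitrogen path and 0.02 e on C4. What of C1, the methylene end? The charge on C1 at the transition state of the substituted carbon at nitrogen path, -0.14 e, and that at the transition state of the substituted carbon at carbon path, -0.13 e, are about the same. And N5, the nitrogen bearing the trifluoroacetyl group? The charge on N5 at the transition state of the substituted carbon at carbon path, -0.30 e, is more positive than that at the transition state of the substituted carbon at nitrogen path, -0.35 e.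

Does the charge on N5 at the transition state go with the barrier here?

In this pair the lower barrier in electronic energy above the separated molecules at ωB97M-V/def2-TZVP//B3LYP-D3(BJ)/def2-SVP in the gas phase goes with the more negative charge on N5 at the transition state.

Now the two products. The reaction energy in electronic energy between the separate, relaxed molecules of the two sides at ωB97M-V/def2-TZVP//B3LYP-D3(BJ)/def2-SVP in the gas phase on the substituted carbon at carbon path, -58.9 kcal/mol, is higher than that on the substituted carbon at nitrogen path, -60.5 kcal/mol.

What about the barriers from the method used for the geometries? The barrier in electronic energy above the separated molecules at B3LYP-D3(BJ)/def2-SVP in the gas phase on the substituted carbon at nitrogen path, 0.5 kcal/mol, is lower than that on the substituted carbon at carbon path, 5.3 kcal/mol.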